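The ring of atoms in which the bonds change can be traced in the reaction `C/[C:6](C1CC1)=[S+:5]\[O-:3].FC(F)(F)[C:4]#[CH:1]>>C[C@@:6]1(C2CC2)[S:5][O:3][CH:1]=[C:4]1C(F)(F)F`: at the transition state the reacting atoms C6, S5, O3, C1 and C4 form a ring of five atoms. Three of these atoms come from the sulfur partner, where C6 is doubly bonded to S5 and S5 is singly bonded to O3. As drawn, S5 carries a formal positive charge and O3 a formal negative charge. C6 also bears a methyl group and a cyclopropyl group. The other two atoms come from the alkyne, whose triple bond C4-C1 joins a carbon bearing the trifluoromethyl group to a terminal carbon bearing one hydrogen. The pairing can be read off the product: C6 meets C4, and O3 meets C1. Two bonds therefore form in the same step, C6-C4 and O3-C1. C6-S5 drops to a single bond, and C4-C1 drops to a double bond. The product is a neutral five-membered ring with the sequence C6, S5, O3, C1, C4, and the formal charges of the sulfur partner are gone. The trifluoromethyl group now stands on the ring carbon next to C6, and the hydrogen stands on the ring carbon next to O3. C6 carries four different substituents, namely the methyl group, the cyclopropyl group, S5 and C4, so it is a stereocentre, drawn here in one configuration. The cyclopropyl ring stays intact as drawn. What remains to be asked is the height of the barrier to this ring closure.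

Each number in a solvent rests on single points at the gas-phase geometries, in electronic energy at B3LYP-D3(BJ)/def2-SVP, and is set against the gas phase; the barrier is counted from the complex of the two partners; up to 0.5 kcal/mol counts as about the same. For the ring closure of the two partners, the calculation gives a barrier of 18.2 kcal/mol in the gas phase. For acetonitrile, the conductor-like model raises the barrier by 0.2 kcal/mol; SMD lowers it by 0.4 kcal/mol: both count as about the same as in the gas phase. For toluene, the conductor-like model raises the barrier by 0.1 kcal/mol; SMD lowers it by 0.2 kcal/mol: both count as about the same as in the gas phase. Between the two solvents in the conductor-like model the barrier differs by 0.1 kcal/mol, which counts as about the same. Charges are IAO charges. The labelled atoms are C6, S5 and O3 of the sulfur partner and C4 and C1 of the alkyne; at them, C6-C4 and O3-C1 form, C6-S5 drops to a single bond and C4-C1 drops to a double bond. The labelled atoms bear 0.42 e less charge, whatever its sign, at the transition state than at the reactant end of the path. Take 100 steps computed alike whose labelled atoms bear over 0.10 e less charge, signs aside, at the transition state: acetonitrile in the conductor-like model lowers the barrier in 31 of them, leaves it about the same in 36 and raises it in 33; this step is among the 36 with about the same barrier; in SMD acetonitrile leaves this step's barrier about the same.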